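Look at the two structures on the board, `C/[N:6]=[N+:7](\C)[N-:3]C1CCC1` and `C/[N:6]=[N+:7](\C)[N-:3]c1c(F)c(F)c(F)c(F)c1F`. Each is a chain of three nitrogens, N6, N7 and N3, with a methyl group on N6 and another on N7. The formal positive charge stands on N7 and the formal negative charge on N3. The partner is `[CH:8]#[C:2]Cl`, where C2 carries the chlorine and C8 the hydrogen. You can see that N3-C2 and N6-C8 must form, closing a ring of five atoms. What has been changed? Just the group on N3: cyclobutyl in one member, pentafluorophenyl in the other. N3 gains a bond in this reaction, and you should note that the changed group sits right on a reacting atom.

What did a forecaster make of this from the structures alone? The forecaster reasoned that the saturated cyclobutyl group would leave the negative charge on N3 and keep the filled orbital of the chain high. It thought that a more nucleophilic N3 would interact more strongly with the empty orbital of the alkyne. It argued that the five fluorines would draw the charge into the ring and lower that filled orbital. The forecaster expected the cyclobutyl member to have the lower barrier, and it guessed by how much.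

Energies are given in electronic energy at ωB97M-V/def2-TZVP//B3LYP-D3(BJ)/def2-SVP in the gas phase, unless something else is named, and a barrier is counted from the separated molecules. The blind forecast that the cyclobutyl member would have the lower barrier holds: the barrier in electronic energy above the separated molecules at ωB97M-V/def2-TZVP//B3LYP-D3(BJ)/def2-SVP in the gas phase for the pentafluorophenyl member, 19.3 kcal/mol, is higher than that for the cyclobutyl member, 16.7 kcal/mol. On the size of the gap, the blind forecast of 3.0 kcal/mol for the gap by which the cyclobutyl member would lie below the other, both barriers taken in electronic energy above the separated molecules at ωB97M-V/def2-TZVP//B3LYP-D3(BJ)/def2-SVP in the gas phase, came out 0.4 kcal/mol too large, which counts as a hit. In the calculation, the barrier in electronic energy above the separated molecules at ωB97M-V/def2-TZVP//B3LYP-D3(BJ)/def2-SVP in the gas phase of the cyclobutyl member lies 2.6 kcal/mol below that of the pentafluorophenyl member.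

Now you look inside each transition state. Bond orders are Wiberg bond orders in the IAO basis and charges are IAO charges, at B3LYP-D3(BJ)/def2-SVP. The changed group sits on N3. The next bond to ask about is N3-C2. How long is it? N3-C2 at the transition state of the pentafluorophenyl member, 2.48 Å, is longer than that bond at the transition state of the cyclobutyl member, 2.24 Å. And at the other end of the chain, N6-C8? N6-C8 at the transition state of the cyclobutyl member, 2.13 Å, is longer than that bond at the transition state of the pentafluorophenyl member, 1.98 Å. Within the cyclobutyl member, N3-C2 at the transition state of the cyclobutyl member, 2.24 Å, is longer than N6-C8, 2.13 Å, and at the transition state of the cyclobutyl member, N6-C8 and N3-C2 are about equally far along. Within the pentafluorophenyl member, N3-C2 at the transition state of the pentafluorophenyl member, 2.48 Å, is longer than N6-C8, 1.98 Å.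

What about the charges? Take N6 and C8, the atoms of one new bond: the charge on N6 at the transition state of the pentafluorophenyl member, -0.19 e, is more positive than that at the transition state of the cyclobutyl member, -0.23 e. Its partner atom reads the same way in the calculation: the charge on C8 at the transition state of the cyclobutyl member, -0.23 e, is more negative than that at the transition state of the pentafluorophenyl member, -0.20 e. At the other new bond, the two members are about the same in the charge on N3 and the charge on C2, all at the transition state.

Where on the path does the saddle point sit? The transition state is early in both members. And where does the step end? The reaction energy in electronic energy between the separate, relaxed molecules of the two sides at ωB97M-V/def2-TZVP//B3LYP-D3(BJ)/def2-SVP in the gas phase for the cyclobutyl member, -60.3 kcal/mol, is lower than that for the pentafluorophenyl member, -58.0 kcal/mol. A second pair of barriers belongs here: the barrier in electronic energy above the separated molecules at B3LYP-D3(BJ)/def2-SVP in the gas phase for the pentafluorophenyl member, 12.5 kcal/mol, and that for the cyclobutyl member, 12.2 kcal/mol, are about the same.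

And the N3-C2 distance at the transition state: does it go along with the barrier?

In this pair the lower barrier in electronic energy above the separated molecules at ωB97M-V/def2-TZVP//B3LYP-D3(BJ)/def2-SVP in the gas phase goes with the shorter N3-C2 distance at the transition state.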